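How high is the barrier of this step, when one saddle point can be quoted with so many different numbers?

Let us begin with the drawing: `Cl/[CH:7]=[CH:3]/[CH:4]=[CH2:5].FC(F)[CH:1]=[O:9]>>FC(F)[C@@H:1]1[C@@H:7](Cl)[CH:3]=[CH:4][CH2:5][O:9]1`. Chlorine sits on C7, at one end of the diene, and the other end, C5, is a bare methylene. C1, the aldehyde carbon, carries the difluoromethyl group and is double-bonded to O9. In the product, C1, C7, C3, C4, C5 and O9 make a six-membered ring. Two bonds form, C7-C1 and C5-O9. C1-O9 drops to a single bond, and so do C7-C3 and C4-C5, while C3-C4 rises to a double bond.

The step drawn here, read from left to right, is a hetero-Diels-Alder reaction of a diene with a heterodienophile.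

Now think about what someone holding only these structures might reason. From the drawing one would expect the difluoromethyl group to make C1 more electrophilic and help the filled orbital of the diene engage the aldehyde. The forecaster thought chlorine on C7 would be a mixed blessing. It expected some added cost at C7 from the bond to the substituted C1. The forecaster judged that a carbonyl partner should be a poorer dienophile than an alkene. For the overall energy change, the forecaster reasoned that two pi bonds would be traded for two sigma bonds. It argued that the strong carbon-oxygen pi bond would make this exchange less favourable than in an all-carbon cycloaddition. The electron-withdrawing groups were not expected to add much.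

Before any number, we have to fix the convention: unless the sentence names something else, read every energy as electronic energy at ωB97M-V/def2-TZVP on geometries from B3LYP-D3(BJ)/def2-SVP in the gas phase and every barrier as measured from the separated molecules. On that footing, the calculation arrives at a barrier that comes to 23.0 kcal/mol above the separated molecules, in electronic energy at ωB97M-V/def2-TZVP//B3LYP-D3(BJ)/def2-SVP in the gas phase. The blind forecast of 23.0 kcal/mol for the barrier in electronic energy above the separated molecules at ωB97M-V/def2-TZVP//B3LYP-D3(BJ)/def2-SVP in the gas phase was exactly right, which counts as a hit.

You asked about the other numbers, and those appear as soon as the method changes. On the geometries optimised at B3LYP-D3(BJ)/def2-SVP, the saddle point's and those of the minima on both sides, the barrier in electronic energy above the separated molecules in the gas phase comes to 15.4 kcal/mol at B3LYP-D3(BJ)/def2-SVP, 22.7 kcal/mol at B3LYP/6-31G(d), 14.5 kcal/mol at B3LYP-D3(BJ)/6-31G(d), 22.4 kcal/mol at M06-2X/def2-TZVP and 23.0 kcal/mol at ωB97M-V/def2-TZVP.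

Now set each one against the method that produced the geometries. With B3LYP-D3(BJ)/def2-SVP as the reference, B3LYP/6-31G(d)//B3LYP-D3(BJ)/def2-SVP gives a barrier, counted from the separated molecules, that is 7.3 kcal/mol higher, in electronic energy in the gas phase. Next, with B3LYP-D3(BJ)/def2-SVP as the reference, B3LYP-D3(BJ)/6-31G(d)//B3LYP-D3(BJ)/def2-SVP moves the barrier, counted from the separated molecules, by no more than 0.9 kcal/mol, in electronic energy in the gas phase: the two values count as about the same. Then, with B3LYP-D3(BJ)/def2-SVP as the reference, M06-2X/def2-TZVP//B3LYP-D3(BJ)/def2-SVP gives a barrier, counted from the separated molecules, that is 7.0 kcal/mol higher, in electronic energy in the gas phase.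

The medium is the last thing to vary, and here the continuum models come in. For acetonitrile, at B3LYP-D3(BJ)/def2-SVP, in electronic energy, a conductor-like polarizable continuum model of acetonitrile in place of the gas phase moves the barrier, counted from the separated molecules, by 0.8 kcal/mol: the two values count as about the same. Its second model gives this: at B3LYP-D3(BJ)/def2-SVP, in electronic energy, the SMD (solvation model based on density) continuum model of acetonitrile in place of the gas phase moves the barrier, counted from the separated molecules, by 0.4 kcal/mol: the two values count as about the same. For toluene, at B3LYP-D3(BJ)/def2-SVP, in electronic energy, a conductor-like polarizable continuum model of toluene in place of the gas phase moves the barrier, counted from the separated molecules, by 0.4 kcal/mol: the two values count as about the same. With its second model, at B3LYP-D3(BJ)/def2-SVP, in electronic energy, the SMD (solvation model based on density) continuum model of toluene in place of the gas phase moves the barrier, counted from the separated molecules, by 0.3 kcal/mol: the two values count as about the same.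

That leaves the question of where the step leads. The path ends on a reaction energy that comes to -31.2 kcal/mol between the minima at the two ends of the path, in electronic energy at ωB97M-V/def2-TZVP//B3LYP-D3(BJ)/def2-SVP in the gas phase. The same two ends also carry a reaction energy that comes to -28.8 kcal/mol between the minima at the two ends of the path, in electronic energy at B3LYP-D3(BJ)/def2-SVP in the gas phase. The step has a reaction energy that comes to -31.8 kcal/mol between the separate, relaxed molecules of the two sides, in electronic energy at ωB97M-V/def2-TZVP//B3LYP-D3(BJ)/def2-SVP in the gas phase. The blind forecast of -20.0 kcal/mol for the reaction energy in electronic energy between the separate, relaxed molecules of the two sides at ωB97M-V/def2-TZVP//B3LYP-D3(BJ)/def2-SVP in the gas phase was 11.8 kcal/mol too high.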